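As drawn, the reaction `Clc1ccc([C:8]2=[CH:5][CH2:4]C[CH2:3]2)cc1>>Clc1ccc([C:8]2=[CH:3]C[CH:4]=[CH:5]2)cc1.[H][H]` starts from a cyclopentene that carries a para-chlorophenyl group on C8, one of the two carbons of the ring's double bond. The step drawn here, read from left to right, is a loss of dihydrogen from a five-membered ring (a 1,4-elimination across the ring).

The reactant `Clc1ccc([C:8]2=[CH:5][CH2:4]C[CH2:3]2)cc1` offers four ring carbons to the change, C3, C8, C5 and C4, bonded in a chain in that order, and two hydrogens, H3 and H4. C8 bears the aryl group and no hydrogen. C5, the other end of the double bond, bears one hydrogen. C3 is a methylene carbon bonded to C8; it bears H3 and a second hydrogen. C4 is a methylene carbon bonded to C5; it bears H4 and a second hydrogen. The fifth ring atom is a third methylene carbon, unlabelled, which links C3 to C4 and closes the ring; none of its bonds changes. The chlorine stands on the benzene ring opposite the carbon bonded to C8, and it is attached to none of the reacting atoms. No further substituent stands on the five-membered ring.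

Three bonds to hydrogen are involved: C3-H3 breaks, H4-C4 breaks, and H4-H3 forms, which gives the dihydrogen molecule `[H][H]`. Within the ring, C4-C5 rises to a double bond, C8-C3 rises to a double bond, and C5-C8 drops to a single bond. No carbon-carbon sigma bond is made or broken, and the ring stays five-membered.

What is new in the product `Clc1ccc([C:8]2=[CH:3]C[CH:4]=[CH:5]2)cc1` is a cyclopentadiene ring: C3 and C4 each bear one hydrogen and form the outer carbons of the diene, and the aryl group stands on C8, an inner carbon of that diene.

In this class one molecule passes through the saddle point; level, geometries and harmonic frequencies: B3LYP-D3(BJ)/def2-SVP; an ideal gas, 298.15 K, 1 atm; barriers count from the reactant at its lowest located minimum. The Gibbs free energy of activation is the electronic barrier plus the changes in zero-point energy and thermal enthalpy, plus the entropy term, which is minus the temperature times the change in entropy. 61.2 kcal/mol in electronic energy, 56.5 kcal/mol in free energy: a correction of -4.7 kcal/mol. 159 reactions counted for the class: a median correction of -4.1 kcal/mol, four in five between -4.8 kcal/mol and -3.7 kcal/mol; here it lies inside that range. What to try on a further reaction of the class: take off 4.1 kcal/mol, allow a margin of 0.7 kcal/mol; at least four cases in five stayed inside that. For this reaction the median correction gives 57.1 kcal/mol, the computed barrier 56.5 kcal/mol: a gap of 0.6 kcal/mol, inside the margin.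

How often such an estimate holds was counted on some computed cases of the class; for further cases it may hold less often.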